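On seeing `C[c:1]1[n:10][cH:7][cH:9][n:5][n:8]1.CN(C)C(=O)[CH:4]=[CH2:3]>>CN(C)C(=O)[C@@H:4]1[C@@H:9]2[CH:7]=[N:10][C@@:1](C)([N:8]=[N:5]2)[CH2:3]1` the forecaster thought of what the nitrogen-bearing ring would have to give up. As drawn, from left to right, this step is a Diels-Alder reaction of an azine with an alkene. Partner A is `C[c:1]1[n:10][cH:7][cH:9][n:5][n:8]1`, which bears C1, N5, C7, N8, C9 and N10, and partner B is `[CH2:3]=[CH:4]C(=O)N(C)C`, which bears C3 and C4. As drawn, C1 carries the methyl group, C4 carries the dimethylamide group, and the two new bonds are C1-C3 and C9-C4.

What would the ring's sacrifice cost? The forecaster reasoned that giving up its delocalised system would be costly. It argued that an electron-poor alkene facing an electron-poor ring would have no electronic push from either side. It expected a high barrier on both counts.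

Where should the new bonds stand at the saddle point? The forecaster thought the dimethylamide group could delocalise negative charge building on C4. It expected C3 to be the more electrophilic end of the alkene. It expected C1-C3 to be the shorter of the new bonds and C9-C4 the longer, with both still stretched beyond a single bond.

And how far along should the saddle point lie? The forecaster reasoned that the ring would have to be disrupted before the new bonds were well formed. It expected a central transition state.

Each of these claims now needs a number. What has to be known about a forming bond is how long it is and how long it will end up, and a length means little without that scale. For the scale, the calculation has C1-C3 measuring 1.56 Å at the product end of the path. The optimised structure then has C1-C3 measuring 2.06 Å at the transition state. The forecast of 2.20 Å for C1-C3 came out 0.14 Å too long, which counts as a hit.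

The same two questions go to the other new bond. Its finished form comes with C9-C4 measuring 1.57 Å at the product end of the path. The saddle point structure carries C9-C4 measuring 2.15 Å at the transition state. The forecast of 2.42 Å for C9-C4 came out 0.27 Å too long. C9-C4 at the transition state, 2.15 Å, is longer than C1-C3, 2.06 Å.

How much bonding do those distances stand for? That takes bond orders. Charges are IAO charges and bond orders are Wiberg bond orders in the IAO basis, at B3LYP-D3(BJ)/def2-SVP. The two new bonds appear with C1-C3 with a bond order of 0.44 at the transition state and C9-C4 with a bond order of 0.39. C1-C3 has made 47% of its change in bond order, and C9-C4 has made 42% of its change in bond order. The two forming bonds have made 44% of their change in bond order on average. The blind forecast that the transition state would be central holds: the saddle point is central.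

Can the two new bonds be told apart by progress? The optimised structure has a synchronicity of 0.94 at the transition state, and C1-C3 and C9-C4 are about equally far along at the transition state. Is there an intermediate stop to look for along the way? Along the path the bonds change in one stage.

What is happening meanwhile in the old framework? The product as drawn has double bonds at N8-N5 and N10-C7. At the saddle point these two appear as N8-N5 with a bond order of 1.65 at the transition state and N10-C7 with a bond order of 1.65. The ring bonds at the two reacting carbons stand at C1-N8 with a bond order of 1.17 and N5-C9 with a bond order of 1.23. The alkene bond of partner B stands at C3-C4 with a bond order of 1.42.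

Does charge pass between the molecules on the way up? Partner A has taken up 0.05 e of charge at the transition state, and partner B has given up 0.05 e of charge at the transition state.

That leaves the energies, and they need a stated convention. The level is ωB97M-V/def2-TZVP//B3LYP-D3(BJ)/def2-SVP in the gas phase and the energies are given in electronic energy, unless something else is named; a barrier is counted from the complex of the two partners. What does the whole step deliver? The calculation assigns it a -11.2 kcal/mol reaction energy in electronic energy between the minima at the two ends of the path at ωB97M-V/def2-TZVP//B3LYP-D3(BJ)/def2-SVP in the gas phase. How high is the pass on the way there, and how much does the answer depend on the method? Across the methods tried, the barrier in electronic energy above the complex of the two partners in the gas phase, always with the saddle point and the minima on both sides as optimised at B3LYP-D3(BJ)/def2-SVP, comes to 23.7 kcal/mol at B3LYP-D3(BJ)/def2-SVP, 23.2 kcal/mol at M06-2X/6-311+G(d,p), 20.0 kcal/mol at PBE0-D3(BJ)/def2-TZVP, 25.6 kcal/mol at ωB97X-D/def2-SVP and 24.7 kcal/mol at ωB97M-V/def2-TZVP. The blind forecast of 27.0 kcal/mol for the barrier in electronic energy above the complex of the two partners at ωB97M-V/def2-TZVP//B3LYP-D3(BJ)/def2-SVP in the gas phase came out 2.3 kcal/mol too high.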